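What can be read off the drawing before any number is asked for? The reactant `[H]/N=[C:8]1/C[N:1](C)[CH:5]1[CH:9]=[C:2]=[O:7]` has a four-membered ring that holds N1, C5 and C8 and one unlabelled methylene carbon. N1 bears a methyl group. C8 carries an imine nitrogen outside the ring. C5 sits between N1 and C8 and bears the side chain, in which C9 is doubly bonded to C2 and C2 is doubly bonded to O7. The product `[H]/N=[C:8]1/C[N:1](C)[CH:5]=[CH:9][C:2]1=[O:7]` has a six-membered ring. To get there, C2-C8 forms and C8-C5 breaks. In the drawing C5-C9 rises to a double bond and C2-C9 drops to a single bond. C8 thus moves from one end of the C5, C9, C2 chain to the other.

What would one expect from these structures alone? The forecaster reasoned that C2 and C8 both lack electrons in the reactant, so that a direct attack of one on the other should not open the reaction. It expected the ring bond to stretch first, with N1 feeding its lone pair toward C5 and the electron pair of the stretching bond staying on C8 beside the imine nitrogen. The forecaster thought that C8 would in this way become able to attack C2, so that the closure would come once the ring had opened. It therefore pictured a path in two stages through one transition state. The forecaster judged the step to be downhill and expected a transition state that, weighed over both bonds, would be central. It expected the separation of charge to cost energy, and it reasoned that the support given to both charges should keep the barrier within easy reach.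

Before any of this can be checked, two conventions have to be known. For the energies, unless something else is named, an energy here is an electronic energy at B3LYP-D3(BJ)/def2-SVP in the gas phase, and a barrier is counted from the minimum at the reactant end of the path. For the bonds, the bond orders are of Wiberg's kind, in the IAO basis and the charges are IAO charges.

Where do the two carbon-carbon contacts stand at the start of the stretch? In the calculation, 2% into the stretch of the path in which the bonds change, the electronic energy at B3LYP-D3(BJ)/def2-SVP in the gas phase stands at 25.9 kcal/mol above the minimum at the reactant end of the path; C2-C8 is 2.65 Å long (bond order 0.01), C8-C5 is 1.80 Å long (0.82).

How high does the energy go from the reactant minimum? The path passes over a barrier in electronic energy above the minimum at the reactant end of the path at B3LYP-D3(BJ)/def2-SVP in the gas phase that comes to 44.5 kcal/mol. A single-point energy on the same geometries yields a barrier in electronic energy above the minimum at the reactant end of the path at ωB97M-V/def2-TZVP//B3LYP-D3(BJ)/def2-SVP in the gas phase that comes to 49.9 kcal/mol. On the height, then: the blind forecast of 25.0 kcal/mol for the barrier in electronic energy above the minimum at the reactant end of the path at B3LYP-D3(BJ)/def2-SVP in the gas phase was 19.5 kcal/mol too low.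

Where along the stretch is that summit found? The computed answer is that the transition state lies at 35% of the stretch of the path in which the bonds change. As to its position, the blind forecast that the transition state would be central does not hold: judged by how far the bond changes have come, the transition state is early.

Which of the two bonds has come further at that summit? There, C8-C5 is further along than C2-C8 at the transition state. The midpoints of the two changes can be located as well: C8-C5 reaches half of its change at 31% of the stretch of the path in which the bonds change, and C2-C8 reaches half of its change at 56% of that stretch. The blind forecast that C8-C5 would change before C2-C8 along the path has the numbers leaning in its favour: they put C8-C5 ahead, though not by enough on every measure for a firm call.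

Does the path show one act or two? Regarding the form of the path, the forecast that the path would run in two stages does not hold: the path has a single stage.

What remains to look at is the product end, with the same two contacts and the energy. Here, 99% into the stretch of the path in which the bonds change, the electronic energy at B3LYP-D3(BJ)/def2-SVP in the gas phase stands at 21.4 kcal/mol below the minimum at the reactant end of the path; C2-C8 is 1.68 Å long (bond order 0.84), C8-C5 is 2.68 Å long (0.00).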